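Start with what sits on the reacting atoms, and read it for yourselves from the reaction as drawn: `O=[N+]([O-])c1ccc([C@@H:10]2[CH:4]=[CH:5][CH2:9][CH:7]=[CH:11]2)cc1>>O=[N+]([O-])c1ccc(-[c:10]2[cH:4][cH:5][cH:9][cH:7][cH:11]2)cc1.[H][H]`. The step drawn here, read from left to right, is a loss of dihydrogen from a cyclohexa-1,4-diene to an arene.

Which groups do you find at the two carbons that give up hydrogen? C10 bears H10, a para-nitrophenyl group and its two ring neighbours, C4 and C11. And C9? It is a methylene carbon with no substituent: it bears H9, a second hydrogen that remains on it in the product, and its two ring neighbours, C5 and C7.

Now trace the ring with your finger. It has six carbons, and two carbons stand between C10 and C9 along either path: C4 and C5 on one, C11 and C7 on the other. Each of the two double bonds, C4-C5 and C7-C11, joins a neighbour of C10 to a neighbour of C9.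

Where is the nitro group? It stands on the second ring, para to the carbon bound to C10, and it is drawn with a positive nitrogen and a negative oxygen. None of its bonds appears among those that change.

So what has to happen to the bonds? Two bonds break, H10-C10 and C9-H9, and one new bond forms, H10-H9, between two hydrogens that are attached to different ring carbons on the left. The four ring bonds drawn single, C10-C4, C10-C11, C5-C9 and C9-C7, gain double-bond character. C4-C5 and C7-C11, double on the left, are arene ring bonds on the right.

What is new in the product? The ring that held C10 and C9 is now an arene, in which C10 bears no hydrogen and C9 bears one.

In this class one molecule passes through the saddle point; level, geometries and harmonic frequencies: B3LYP-D3(BJ)/def2-SVP, gas phase; both barriers count from the reactant at its lowest located minimum. Vibrations keep half a quantum each even at absolute zero: the zero-point energy; its change on the way to the saddle point goes into the barrier. This reaction's barrier: 45.5 kcal/mol in electronic energy, 40.4 kcal/mol with zero-point energy; the correction is -5.1 kcal/mol. 74 reactions of the class are counted: their median correction is -4.6 kcal/mol, and four of five run from -5.0 kcal/mol to -4.4 kcal/mol. Among these reactions a correction of -4.6 kcal/mol brought the electronic barrier to the one with zero-point energy, within a margin of 0.4 kcal/mol, in at least four cases in five. Here: 40.9 kcal/mol with the median correction, 40.4 kcal/mol by the calculation: 0.5 kcal/mol apart, outside the margin.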